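Methyl member: `C=CC[N+:6](=[CH2:9])[O-:8].C/[CH:7]=[CH:2]/C>>C=CC[N:6]1[CH2:9][C@@H:7](C)[C@H:2](C)[O:8]1`

Nitro member: `C=CC[N+:6](=[CH2:9])[O-:8].C/[CH:2]=[CH:7]/[N+](=O)[O-]>>C=CC[N:6]1[CH2:9][C@H:7]([N+](=O)[O-])[C@@H:2](C)[O:8]1`

Read from left to right, both reactions drawn here are of one class: each is a 1,3-dipolar cycloaddition of a nitrone to an alkene.

Same in both members: the nitrone, whose nitrogen N6 carries an allyl group, is doubly bonded to the methylene carbon C9 and singly bonded to the oxygen O8. As drawn, N6 has the positive formal charge and O8 the negative one. Same as well: an open-chain trans alkene whose double bond is C7-C2, with a methyl group on C2. The bond changes are shared too. Two bonds form, C9-C7 and O8-C2, and no bond breaks. C9-N6 drops to a single bond, and C7-C2 drops to a single bond. The allyl group keeps its own double bond.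

The one group that is changed stands on C7: a methyl group in the methyl member, a nitro group in the nitro member. C7 is the alkene carbon that takes on the new bond to C9, which puts the changed group directly on an atom that gains a bond.

Each product is a saturated five-membered ring running N6, C9, C7, C2, O8 and back to N6, with the formal charges of the nitrone gone. The allyl group stays on N6 and the methyl group on C2. C7 bears a methyl group in the product of the methyl member and a nitro group in the product of the nitro member.

The kind of energy and the medium stay the same throughout: electronic energy, in the gas phase; which barrier is the lower is said only for gaps over 1.0 kcal/mol; the zero of both barriers is the separated molecules; no structure is optimised anew for either level: the geometries are those of B3LYP-D3(BJ)/def2-SVP.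

The methyl member comes to a barrier of 14.0 kcal/mol at M06-2X/def2-TZVP, the nitro member to one of 3.0 kcal/mol: the two lie 11.0 kcal/mol apart, and the nitro member has the lower barrier.

The barriers at ωB97M-V/def2-TZVP are 13.2 kcal/mol for the methyl member and 2.8 kcal/mol for the nitro member: the nitro member has the lower one, by 10.4 kcal/mol.

Going from M06-2X/def2-TZVP to ωB97M-V/def2-TZVP, the barrier of the methyl member moves by -0.8 kcal/mol, that of the nitro member by -0.2 kcal/mol; the gap between the two, counted as the nitro member's barrier less the methyl member's, changes from -11.0 kcal/mol to -10.4 kcal/mol, by 0.6 kcal/mol.

Across 268 counted pairs of 330 reactions in this class, the same change of level moves a barrier by 0.7 kcal/mol in the median and a pair's gap by 0.2 kcal/mol, sizes without sign; eight of ten gaps move by 0.5 kcal/mol or less; where the gap is called at M06-2X/def2-TZVP, in 170 pairs, the order holds at ωB97M-V/def2-TZVP in 159, turns in none and is too close to call in 11; the count holds this pair too.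

With a further pair of the class in view, the gap at M06-2X/def2-TZVP stands for the gap at ωB97M-V/def2-TZVP, give or take 0.5 kcal/mol in eight cases of ten; a single barrier is another matter: its median move, 0.7 kcal/mol, is at least twice the gap's, 0.2 kcal/mol; none of these numbers says how accurate either level is.

This pair's own move of the gap, 0.6 kcal/mol, lies beyond the 0.5 kcal/mol of eight in ten; the nitro member has the lower barrier at M06-2X/def2-TZVP and at ωB97M-V/def2-TZVP alike: the order holds.

How often such an estimate holds was counted on some computed cases of the class; for further cases it may hold less often.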